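What could the forecaster see? It had the two structures, the list of bonds that change, the level of theory and the medium, and it knew what was being asked. It had no number from the calculation: no energy, no length, no charge. The step it looked at is this: `F/[CH:1]=[CH:2]/[CH:4]=[CH2:6].Brc1ccc(C[CH:5]=[O:8])cc1>>F[C@H:1]1[CH:2]=[CH:4][CH2:6][C@@H:5](Cc2ccc(Br)cc2)[O:8]1`. As drawn, from left to right, this step is a hetero-Diels-Alder reaction of a diene with a heterodienophile. Partner A is `[CH2:6]=[CH:4]/[CH:2]=[CH:1]/F`, which bears C1, C2, C4 and C6, and partner B is `[O:8]=[CH:5]Cc1ccc(Br)cc1`, which bears C5 and O8.

Which atoms take part? C1 carries the fluorine at one end of a chain of four carbons, and C6 is the bare methylene end of that chain. C5 is the aldehyde carbon, joined through a methylene group to a bromophenyl ring, and O8 is its oxygen. Two bonds form, C6-C5 and C1-O8, and they close a six-membered ring made of O8, C1, C2, C4, C6 and C5. In that ring C4-C2 rises to a double bond, while C6-C4 and C2-C1 drop to single bonds. C5-O8 drops to a single bond as well.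

What should the transition state look like from the drawing alone? The forecaster reasoned that a carbonyl oxygen would be a poor nucleophilic partner in a neutral cycloaddition. It thought that the fluorine would polarize the diene, leaving C6 the electron-rich end and C1 the electron-poor one. Both effects should act on the same pair of bonds: C6-C5 should be well formed at the transition state, and C1-O8 should stay long and hardly formed. The forecaster concluded that the transition state would be early.

And how high should the climb be? The forecaster argued that a carbonyl would be a weak dienophile. It reasoned that the fluorine on the diene terminus would lower the reactivity further, and it expected the barrier to carry both handicaps.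

Where do the two forming bonds stand at the saddle point? The calculation reaches a structure with a single imaginary frequency of 526i cm-1. This structure has C6-C5 at 2.02 Å at the transition state. The forecast of 2.05 Å for C6-C5 came out 0.03 Å too long, which counts as a hit. On the oxygen side the same structure has C1-O8 at 2.07 Å. The forecast of 2.50 Å for C1-O8 came out 0.43 Å too long. The closed ring of the product has C6-C5 at 1.53 Å at the product end of the path and C1-O8 at 1.38 Å.

How far have the bonds come by then? Bond orders are Wiberg bond orders in the IAO basis and charges are IAO charges, at B3LYP-D3(BJ)/def2-SVP. The saddle point carries a bond order of 0.49 for C6-C5 at the transition state and a bond order of 0.30 for C1-O8. The chain of partner A has a bond order of 1.42 for C4-C2, a bond order of 1.40 for C6-C4 and a bond order of 1.43 for C2-C1. The carbonyl of partner B has a bond order of 1.44 for C5-O8. C6-C5 has covered 49% of the way to its product bond order, and C1-O8 has covered 28% of the way to its product bond order. The two forming bonds have made 39% of their change in bond order on average. The blind forecast that the transition state would be early holds: the transition state is early.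

How does the path run through this structure? Along the path the bonds change in one stage. C6-C5 is further along than C1-O8 at the transition state. Of the stretching of the two forming bonds in the imaginary mode, C6-C5 makes up 73%.

Does charge cross between the partners? Partner A has given up 0.23 e of charge at the transition state, and partner B has taken up 0.23 e of charge at the transition state.

Which pair of frontier orbitals stands closer? The gap from the HOMO of partner A to the LUMO of partner B at B3LYP-D3(BJ)/def2-SVP, 5.5 eV, and the gap from the HOMO of partner B to the LUMO of partner A at B3LYP-D3(BJ)/def2-SVP, 5.7 eV, are about the same.

What does reaching this geometry cost? Unless something else is named, barriers are counted from the separated molecules and given in electronic energy, in the gas phase, at ωB97M-V/def2-TZVP//B3LYP-D3(BJ)/def2-SVP. Both partners change shape on the way there, and the electronic distortion energy of partner B at B3LYP-D3(BJ)/def2-SVP in the gas phase, 15.1 kcal/mol, is smaller than that of partner A, 25.4 kcal/mol. The 25.4 kcal/mol of electronic energy to distort partner A, the 15.1 kcal/mol of electronic energy to distort partner B and the electronic interaction energy of -26.9 kcal/mol between them add up to the barrier of 13.6 kcal/mol in electronic energy above the separated molecules at B3LYP-D3(BJ)/def2-SVP in the gas phase.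

Where does the step end, and how high is the pass? The step as a whole comes with a -35.9 kcal/mol reaction energy between the separate, relaxed molecules of the two sides, in electronic energy at ωB97M-V/def2-TZVP//B3LYP-D3(BJ)/def2-SVP in the gas phase. The climb to the saddle point comes to a barrier of 19.8 kcal/mol above the separated molecules, in electronic energy at ωB97M-V/def2-TZVP//B3LYP-D3(BJ)/def2-SVP in the gas phase. The blind forecast of 30.0 kcal/mol for the barrier in electronic energy above the separated molecules at ωB97M-V/def2-TZVP//B3LYP-D3(BJ)/def2-SVP in the gas phase came out 10.2 kcal/mol too high.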